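The frontier orbitals of the two molecules in `C1C[N+:4]([O-:7])=[CH:6]C1.C[C:5](C)=[N:1]C(F)(F)F>>C[C:5]1(C)[O:7][N:4]2CCC[C@@H:6]2[N:1]1C(F)(F)F` are the place to begin. Partner A is `[O-:7][N+:4]1=[CH:6]CCC1`, which bears N4, C6 and O7, and partner B is `C[C:5](C)=[N:1]C(F)(F)F`, which bears N1 and C5. Partner A has the HOMO of partner A at -5.8 eV at B3LYP-D3(BJ)/def2-SVP and the LUMO of partner A at -0.4 eV at B3LYP-D3(BJ)/def2-SVP. Partner B has the HOMO of partner B at -7.7 eV at B3LYP-D3(BJ)/def2-SVP and the LUMO of partner B at -1.2 eV at B3LYP-D3(BJ)/def2-SVP. Which pairing of a filled with an empty orbital has the narrower gap? The gap from the HOMO of partner B to the LUMO of partner A at B3LYP-D3(BJ)/def2-SVP, 7.3 eV, is larger than the gap from the HOMO of partner A to the LUMO of partner B at B3LYP-D3(BJ)/def2-SVP, 4.6 eV.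

The step drawn here, read from left to right, is a 1,3-dipolar cycloaddition of a nitrone to an imine.

The structures show what has to happen. Partner A is a five-membered ring in which N4 carries a formal positive charge, bears O7 with its formal negative charge, and is double-bonded to C6. In partner B, C5 bears two methyl groups and is double-bonded to N1, which bears the trifluoromethyl group. Two bonds form between the partners, C6-N1 and O7-C5, and the double bonds C6-N4 and N1-C5 each drop to a single bond. The product holds two fused five-membered rings.

How long are the two new bonds at the transition state, and how much of each is in place there? In the transition state the reacting atoms form a ring of five atoms, in the exo arrangement. The two new bonds have lengths of 2.16 Å for C6-N1 and 1.79 Å for O7-C5 at the transition state. The finished bonds are C6-N1 at 1.48 Å at the product end of the path and O7-C5 at 1.44 Å. For what comes next, charges are IAO charges and bond orders are Wiberg bond orders in the IAO basis, at B3LYP-D3(BJ)/def2-SVP. C6-N1 stands at 35% of its change in bond order at the transition state, and O7-C5 stands at 59% of its change in bond order. At the transition state, O7-C5 is further along than C6-N1, and the calculation assigns the step a synchronicity of 0.74 at the transition state. Among the bonds already present stand a C6-N4 bond order of 1.42 at the transition state, an N1-C5 bond order of 1.28 and an O7-N4 bond order of 1.12. Where on the path does this structure lie, and does the change come in one stage or in several? The saddle point is central, and along the path the bonds change in one stage.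

Which partner gives electrons on the way to this point? Partner A has given up 0.20 e of charge at the transition state, and partner B has taken up 0.20 e of charge at the transition state. Within partner A, the path leads from O7 with a charge of -0.54 e at the reactant end of the path to O7 with a charge of -0.39 e at the transition state.

What does it cost to bend each partner into shape? For the energies, here the level is M06-2X/def2-TZVP//B3LYP-D3(BJ)/def2-SVP in the gas phase, energies are told in electronic energy and a barrier is measured from the separated molecules, save where something else is named. The electronic distortion energy of partner B at B3LYP-D3(BJ)/def2-SVP in the gas phase, 21.4 kcal/mol, is larger than that of partner A, 17.2 kcal/mol. Against this cost stands an electronic interaction energy of -36.8 kcal/mol between the two distorted partners at the transition state at B3LYP-D3(BJ)/def2-SVP in the gas phase.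

How high is the barrier? The calculation gives a 6.5 kcal/mol barrier above the separated molecules, in electronic energy at M06-2X/def2-TZVP//B3LYP-D3(BJ)/def2-SVP in the gas phase. The step ends with a -25.3 kcal/mol reaction energy between the separate, relaxed molecules of the two sides, in electronic energy at M06-2X/def2-TZVP//B3LYP-D3(BJ)/def2-SVP in the gas phase.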